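The reaction as drawn is `Fc1c(F)c(F)c([N:3]=[N+:6]=[N-:9])c(F)c1F.N#CC[CH:2]=[CH2:4]>>N#CC[C@H:2]1[N:9]=[N:6][N:3](c2c(F)c(F)c(F)c(F)c2F)[CH2:4]1`. A pentafluorophenyl ring sits on N3 of the azide, N9 is the terminal nitrogen, and N6 stands between them. On the alkene, C2 bears a cyanomethyl group, whose cyano group stands one carbon away from C2, and C4 is a bare methylene end. Two bonds form, N3-C4 and N9-C2, and a five-membered ring closes, with three nitrogens and two carbons in it.

The step drawn here, read from left to right, is a 1,3-dipolar cycloaddition of an azide to an alkene.

How high should the barrier stand, judging from these groups alone? The forecaster reasoned that the pentafluorophenyl ring would pull density from the azide. The forecaster judged that the cyano group would lower the electron richness of the alkene only slightly. The forecaster expected only a moderate frontier orbital match from this pairing. Additions to an alkene of this plain kind should be slow thermal processes. The electron-poor ring should trim the barrier somewhat against a plain phenyl azide.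

And how much energy should the step release? The forecaster reasoned that two sigma bonds would replace two pi bonds, so the step should release energy clearly. The lost stabilisation of the azide should limit that release.

Now to the numbers: here the level is ωB97M-V/def2-TZVP//B3LYP-D3(BJ)/def2-SVP in the gas phase, energies are told in electronic energy and a barrier is measured from the separated molecules, save where something else is named. The calculation gives a barrier of 15.9 kcal/mol in electronic energy above the separated molecules at ωB97M-V/def2-TZVP//B3LYP-D3(BJ)/def2-SVP in the gas phase. The blind forecast of 19.0 kcal/mol for the barrier in electronic energy above the separated molecules at ωB97M-V/def2-TZVP//B3LYP-D3(BJ)/def2-SVP in the gas phase came out 3.1 kcal/mol too high.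

The same saddle point can be quoted at other levels, and on the geometries optimised at B3LYP-D3(BJ)/def2-SVP, the saddle point's and those of the minima on both sides, the barrier in electronic energy above the separated molecules in the gas phase comes to 9.8 kcal/mol at B3LYP-D3(BJ)/def2-SVP, 13.9 kcal/mol at B3LYP-D3(BJ)/def2-TZVP, 15.3 kcal/mol at ωB97X-D/6-311+G(d,p) and 15.9 kcal/mol at ωB97M-V/def2-TZVP. Taken as a shift, in electronic energy in the gas phase, the change from B3LYP-D3(BJ)/def2-SVP to B3LYP-D3(BJ)/def2-TZVP//B3LYP-D3(BJ)/def2-SVP raises the barrier, counted from the separated molecules, by 4.1 kcal/mol. A further shift stands beside it: in electronic energy in the gas phase, the change from B3LYP-D3(BJ)/def2-SVP to ωB97X-D/6-311+G(d,p)//B3LYP-D3(BJ)/def2-SVP raises the barrier, counted from the separated molecules, by 5.5 kcal/mol.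

The continuum treatments come last, one solvent at a time. At B3LYP-D3(BJ)/def2-SVP, in electronic energy, a conductor-like polarizable continuum model of acetonitrile in place of the gas phase raises the barrier, counted from the separated molecules, by 2.0 kcal/mol. A second model of that solvent stands beside it: at B3LYP-D3(BJ)/def2-SVP, in electronic energy, the SMD (solvation model based on density) continuum model of acetonitrile in place of the gas phase moves the barrier, counted from the separated molecules, by 0.1 kcal/mol: the two values count as about the same. The other solvent appears in the same two forms. At B3LYP-D3(BJ)/def2-SVP, in electronic energy, a conductor-like polarizable continuum model of toluene in place of the gas phase raises the barrier, counted from the separated molecules, by 1.2 kcal/mol. Its second model completes the set: at B3LYP-D3(BJ)/def2-SVP, in electronic energy, the SMD (solvation model based on density) continuum model of toluene in place of the gas phase moves the barrier, counted from the separated molecules, by 0.5 kcal/mol: the two values count as about the same.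

Where does the step lead? The path closes with a -23.8 kcal/mol reaction energy in electronic energy between the minima at the two ends of the path at ωB97M-V/def2-TZVP//B3LYP-D3(BJ)/def2-SVP in the gas phase. The geometry's own method has a -19.2 kcal/mol reaction energy in electronic energy between the minima at the two ends of the path at B3LYP-D3(BJ)/def2-SVP in the gas phase. The step delivers a -30.4 kcal/mol reaction energy in electronic energy between the separate, relaxed molecules of the two sides at ωB97M-V/def2-TZVP//B3LYP-D3(BJ)/def2-SVP in the gas phase. The blind forecast of -25.0 kcal/mol for the reaction energy in electronic energy between the separate, relaxed molecules of the two sides at ωB97M-V/def2-TZVP//B3LYP-D3(BJ)/def2-SVP in the gas phase came out 5.4 kcal/mol too high.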